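How much does the barrier of this step differ between two kinds of calculation, and what do I allow for on the next step of its kind?

Let us read the structures first, and here is the reaction as drawn: `[BH3-:7][NH3+:5].N#CC/[N:2]=[CH:9]/c1ccccc1>>[BH2:7][NH2:5].N#CC[NH:2][CH2:9]c1ccccc1`. As drawn, from left to right, this step is a transfer of two hydrogens from an amine borane to an imine.

Take the groups at the reacting atoms, one molecule at a time. On the left stands `[BH3-:7][NH3+:5]`, an amine borane with nothing on it but hydrogens. Boron B7 carries three hydrogens and a formal negative charge, nitrogen N5 carries three hydrogens and a formal positive charge, and the single bond B7-N5 joins them. Two of those hydrogens take part in the step: H7 on B7 and H5 on N5.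

The second molecule is `N#CC/[N:2]=[CH:9]/c1ccccc1`, an imine, and its double bond joins N2 to C9. C9 carries one hydrogen and a phenyl ring, a six-membered ring attached directly. N2 carries no hydrogen. Its one substituent is a methylene carbon, and that methylene carbon bears the cyano group, which places the cyano group one carbon away from N2.

Four heavy atoms take part, B7 and N5 on one side, N2 and C9 on the other. Now the changes. Two bonds break, N5-H5 and B7-H7. Two bonds form, H5-N2 and H7-C9. H5 passes from N5 to N2, and H7 passes from B7 to C9. C9-N2 drops to a single bond.

What is new in the products is soon told. In `N#CC[NH:2][CH2:9]c1ccccc1`, a secondary amine, N2 now bears the former H5 and C9 now bears the former H7. The other product, `[BH2:7][NH2:5]`, is drawn with two hydrogens on B7, two on N5, and no formal charges.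

Both barriers are electronic energies in the gas phase, counted from the separated molecules, on geometries from B3LYP-D3(BJ)/def2-SVP. Between M06-2X/def2-TZVP and ωB97M-V/def2-TZVP this step's barrier moves by +1.9 kcal/mol: from 9.5 kcal/mol to 11.4 kcal/mol. For that change the class's median is +1.5 kcal/mol over 52 steps computed alike; eight of ten lie between +0.8 kcal/mol and +2.1 kcal/mol; this step lies inside that span. A next step of this class computed alike: its barrier at M06-2X/def2-TZVP plus the class's median, give or take 0.7 kcal/mol, is what to expect at ωB97M-V/def2-TZVP: it held in eight of ten or more of these steps. On this step itself 9.5 kcal/mol with the median added gives 11.0 kcal/mol, 0.4 kcal/mol from the 11.4 kcal/mol at ωB97M-V/def2-TZVP: within that allowance; without the median added the miss is 1.9 kcal/mol; this step is one of the 52 steps counted.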